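`[H]/[N:3]=[C:4](/[CH:6]=[C:5](N)N)[NH:9]C`

A: Four atoms carry the whole change: N9, C4, C6 and C5, and at the saddle point they form a ring of four atoms. The starting molecule is `[H]/[N:3]=[C:4](/[CH:6]=[C:5](N)N)[NH:9]C`. In it the methylamino nitrogen N9 is attached to C4, C4 holds the imine nitrogen N3, and C6 links C4 with the diamino carbon C5.

B: And where does N9 end up?

A: On C5. The bond N9-C5 forms and N9-C4 breaks. The product is `C[NH:9][C:5](N)(N)[CH:6]=[C:4]=[NH:3]`.

B: Then C5 carries three amino groups and has four single bonds. What happens along the carbon chain?

A: As drawn, C5-C6 drops to a single bond and C4-C6 rises to a double bond. C4 keeps its double bond to the imine nitrogen, so it stands between two double bonds.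

B: Where were the saddle point and the two minima beside it optimised?

A: At B3LYP-D3(BJ)/def2-SVP, in the gas phase. Every further level is a single point on those geometries.

B: Then the open questions are plain. How high is the barrier for this shift of the amino group, and how does the number move when the level changes? What is the convention for the energies?

A: Here it is: barriers are counted from the minimum at the reactant end of the path; unless something else is named they are given in electronic energy, in the gas phase, at B3LYP-D3(BJ)/def2-SVP. For the geometry's own level the calculation gives a barrier in electronic energy above the minimum at the reactant end of the path at B3LYP-D3(BJ)/def2-SVP in the gas phase that comes to 54.6 kcal/mol.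

B: Take the other levels one after another, beginning with the closest name.

A: Next in line, the calculation gives a barrier in electronic energy above the minimum at the reactant end of the path at B3LYP/def2-SVP//B3LYP-D3(BJ)/def2-SVP in the gas phase that comes to 55.3 kcal/mol.

B: And with the other basis set?

A: There the calculation gives a barrier in electronic energy above the minimum at the reactant end of the path at M06-2X/def2-TZVP//B3LYP-D3(BJ)/def2-SVP in the gas phase that comes to 53.8 kcal/mol. After it comes a barrier in electronic energy above the minimum at the reactant end of the path at ωB97M-V/def2-TZVP//B3LYP-D3(BJ)/def2-SVP in the gas phase that comes to 52.5 kcal/mol.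

B: Now the two ends of the path. What does the product cost against the reactant?

A: The calculation gives a reaction energy of 33.0 kcal/mol in electronic energy between the minima at the two ends of the path at B3LYP-D3(BJ)/def2-SVP in the gas phase. The calculation then gives a reaction energy of 33.1 kcal/mol in electronic energy between the minima at the two ends of the path at B3LYP/def2-SVP//B3LYP-D3(BJ)/def2-SVP in the gas phase.

B: And the remaining two levels?

A: They give a reaction energy of 28.4 kcal/mol in electronic energy between the minima at the two ends of the path at M06-2X/def2-TZVP//B3LYP-D3(BJ)/def2-SVP in the gas phase and a reaction energy of 28.2 kcal/mol in electronic energy between the minima at the two ends of the path at ωB97M-V/def2-TZVP//B3LYP-D3(BJ)/def2-SVP in the gas phase.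

B: Back to the barrier, then, with each level set against the geometry's own. Same order, please.

A: By the calculation, going from B3LYP-D3(BJ)/def2-SVP to B3LYP/def2-SVP//B3LYP-D3(BJ)/def2-SVP, in electronic energy in the gas phase, moves the barrier, counted from the minimum at the reactant end of the path, by 0.7 kcal/mol, which counts as about the same.

B: And the next level?

A: Likewise, going from B3LYP-D3(BJ)/def2-SVP to M06-2X/def2-TZVP//B3LYP-D3(BJ)/def2-SVP, in electronic energy in the gas phase, moves the barrier, counted from the minimum at the reactant end of the path, by 0.8 kcal/mol, which counts as about the same.

B: And the remaining one?

A: By the calculation, going from B3LYP-D3(BJ)/def2-SVP to ωB97M-V/def2-TZVP//B3LYP-D3(BJ)/def2-SVP, in electronic energy in the gas phase, lowers the barrier, counted from the minimum at the reactant end of the path, by 2.0 kcal/mol.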